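`COC(=O)[C:6]1=[CH:5][O:3][C:1]1(C)C`

O3-C1, O3-C5, C6-C1 and C5-C6 are the bonds to watch in `COC(=O)[C:6]1=[CH:5][O:3][C:1]1(C)C>>COC(=O)[C:6]([CH:5]=[O:3])=[C:1](C)C`. O3-C1 breaks. O3-C5 rises to a double bond, C6-C1 rises to a double bond, and C5-C6 drops to a single bond. As drawn, from left to right, this step is a four-electron ring opening of a 2H-oxete.

The reactant on the left is a four-membered ring. Its ring atoms are C1, O3, C5 and C6. Two methyl groups sit on C1, the ester group sits on C6, and C5 carries one hydrogen. On the right the ring is gone: C5 carries O3 as an aldehyde, and C6, still bearing the ester group, is joined to C1 by a double bond.

How high is the pass between these two structures? And when I plan a reaction around that pass, which number do I write in my notebook? All the numbers below belong to one saddle point of one molecule, and each kind of energy does its bookkeeping in its own way.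

Now the energies. The level here is ωB97M-V/def2-TZVP//B3LYP-D3(BJ)/def2-SVP in the gas phase and the kind of energy electronic energy, save where another is named; a barrier is measured from the reactant at its lowest located minimum. For this ring opening, the calculation gives a barrier in electronic energy above the reactant at its lowest located minimum at ωB97M-V/def2-TZVP//B3LYP-D3(BJ)/def2-SVP in the gas phase that comes to 23.7 kcal/mol.

The zero-point term is the next thing to bring in, and with it the step shows a barrier in electronic energy with zero-point energy above the reactant at its lowest located minimum at ωB97M-V/def2-TZVP//B3LYP-D3(BJ)/def2-SVP in the gas phase that comes to 21.9 kcal/mol. Going from electronic energy to electronic energy with zero-point energy at B3LYP-D3(BJ)/def2-SVP in the gas phase lowers the barrier, counted from the reactant at its lowest located minimum, by 1.8 kcal/mol. Enthalpy is the next rung, and there the ring opening has a barrier in enthalpy above the reactant at its lowest located minimum at ωB97M-V/def2-TZVP//B3LYP-D3(BJ)/def2-SVP in the gas phase that comes to 21.9 kcal/mol.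

At the next rung the ring opening comes out with a barrier in free energy (harmonic, 1 atm) above the reactant at its lowest located minimum at ωB97M-V/def2-TZVP//B3LYP-D3(BJ)/def2-SVP in the gas phase that comes to 22.0 kcal/mol. Going from electronic energy to free energy (harmonic, 1 atm) at B3LYP-D3(BJ)/def2-SVP in the gas phase lowers the barrier, counted from the reactant at its lowest located minimum, by 1.7 kcal/mol. With the low modes handled another way, the same step has a barrier in free energy (low modes after Grimme, 1 atm) above the reactant at its lowest located minimum at ωB97M-V/def2-TZVP//B3LYP-D3(BJ)/def2-SVP in the gas phase that comes to 21.9 kcal/mol.

One choice remains on the list. The standard state of a free energy for a dissolved substance is the fixed concentration to which that energy is referred, just as a gas is referred to a fixed pressure. On that footing the harmonic treatment gives a barrier in free energy (harmonic, 1 M) above the reactant at its lowest located minimum at ωB97M-V/def2-TZVP//B3LYP-D3(BJ)/def2-SVP in the gas phase that comes to 22.0 kcal/mol. The low-mode treatment gives a barrier in free energy (low modes after Grimme, 1 M) above the reactant at its lowest located minimum at ωB97M-V/def2-TZVP//B3LYP-D3(BJ)/def2-SVP in the gas phase that comes to 21.9 kcal/mol.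

Where does the step lead once the pass is crossed? The geometry level reports a reaction energy in electronic energy between the minima at the two ends of the path at B3LYP-D3(BJ)/def2-SVP in the gas phase that comes to -18.7 kcal/mol. The step ends with a reaction energy in electronic energy between the minima at the two ends of the path at ωB97M-V/def2-TZVP//B3LYP-D3(BJ)/def2-SVP in the gas phase that comes to -14.9 kcal/mol.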